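At the transition state, which end of the methyl vinyl ether's double bond sits closer to the substrate?

The reaction as drawn: `c1c(-[c:3]2[n:4][n:2][c:6](C)[n:1][n:10]2)ccc(c1)C(=O)Nc1nnnn1[C@@H]1O[C@@H]([C@H]([C@H]1O)O)CO.[CH2:9]=[CH:7]OC>>O=C(Nc1nnnn1[C@H]1[C@@H]([C@H](O)[C@H](O1)CO)O)c1ccc(cc1)[C@@:3]12[N:10]=[N:1][C@:6]([N:2]=[N:4]2)([C@H:7](OC)[CH2:9]1)C`. This is a cycloaddition of an alkene to a tetrazine, as far as the bicycle that still holds nitrogen.

Reading the labels: on the substrate, C6 carries the methyl group and C3 carries the aryl group with its amide side chain. On the methyl vinyl ether, C7 carries the methoxy group and C9 is the bare methylene end. Two bonds form, C3-C9 and C6-C7. C3 and C6 are the bridgeheads of the drawn bicycle. C9-C7 turns into a single bond. C6-N1, C6-N2, N10-C3 and C3-N4 drop to single bonds too. N1-N10 and N4-N2 rise to double bonds.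

Open questions for me: how far apart are the atoms of each new bond at the transition state? How much have the ring bonds and the alkene bond changed there? Which partner gives up charge? How high is the barrier, and where does the step finish?

Charges and Wiberg bond orders come from GFN2-xTB. Both energies and geometries rest on OrbMol v2, a neural network potential. The potential was built to copy ωB97M-V/def2-TZVPD. Energies and geometries both carry a correction from a small network trained on similar steps at the potential's target DFT level.

Distances come first: C3-C9 at the saddle, 1.99 Å, is shorter than C6-C7, 2.21 Å. For scale, the product shows a C3-C9 separation of 1.55 Å at the path's product end and a C6-C7 distance of 1.56 Å in the path's last minimum.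

Back at the saddle point, the new bonds carry a C3-C9 bond order of 0.42 at the saddle point and a C6-C7 bond order of 0.25. The alkene bond of the methyl vinyl ether shows a C9-C7 bond order of 1.43. Around C3, the ring has an N10-C3 bond order of 1.17 and a C3-N4 bond order of 1.18. Around C6, it has a C6-N1 bond order of 1.24 and a C6-N2 bond order of 1.25. The two nitrogen-nitrogen links carry an N1-N10 bond order of 1.56 and an N4-N2 bond order of 1.54.

Now the direction of charge: the methyl vinyl ether has given up electron density at the transition state, and the substrate has taken up electron density at the transition state.

On to the energies.

Gas-phase electronic energy is meant, counted from the complex of the two partners.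

The climb comes out as a 22.2 kcal/mol barrier. For the finish, the calculation yields a reaction energy of -10.2 kcal/mol from one end of the path to the other. Just one starting arrangement and conformer of the partners was followed.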